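The forecaster's first thought, seeing one hydrazine fall into three closed-shell pieces, was that the nitrogen fragment would act as the electron sink for the whole event. Let us put the structures on the board ourselves before we go on with that reasoning. The reactant is `C[N:9]([NH2:8])[CH2:4]C[CH3:6]`, and the products are `C1[CH2:6][CH2:4]1`, `[H]/[N:8]=[N:9]/C` and `[H][H]`. Reading the drawings side by side, C4-N9 breaks, C4-C6 forms and gives the three-membered ring, C6-H6 breaks, N8-H8 breaks, and H8-H6 forms. The bond N9-N8 rises to a double bond. The reacting atoms make a ring of six at the saddle point.

Now the forecaster's argument. The forecaster reasoned that a great deal would have to be paid for at the transition state. It reasoned that bending a propyl chain into a small ring would be costly in angle, and that the bond from C6 to H6 would have no neighbouring group to weaken it. The forecaster thought that the methyl group on N9 would donate only mildly, and that nothing would stabilise the cyclic array of partial bonds. From this it expected a barrier well above that of ordinary eliminations. The forecaster argued that the work would lie chiefly in breaking the bonds at C6 and at C4, so the transition state should look like the products. It therefore expected the bond from C6 to H6 to be stretched a good deal, and it expected the new bond between H8 and H6 to be close to its final length.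

We turn to the calculation, and we begin with the geometry. The saddle point shows lengths of 0.97 Å for H8-H6 and 1.98 Å for C4-C6 and 1.48 Å for C6-H6 and 2.55 Å for C4-N9 and 1.34 Å for N8-H8 at the transition state. To ask what these distances mean for the bonding we need a convention: by bond order is meant the Wiberg bond order in the IAO basis, by charge the IAO charge, at B3LYP-D3(BJ)/def2-SVP on the data set's geometries. For the two hydrogens the calculation gives a bond order of 0.41 for H8-H6 at the transition state, and for the carbon that gives up H6 it gives a bond order of 0.42 for C6-H6. On the carbon skeleton and its leaving nitrogen we find a bond order of 0.52 for C4-C6 and a bond order of 0.28 for C4-N9. Between the nitrogens the calculation gives a bond order of 1.51 for N9-N8. On how the bonds compare at this one picture: at the transition state, C4-N9 is further along than H8-H6, and C4-N9 is further along than N8-H8 at the transition state. On the ring closure and the hydrogen at C6: at the transition state, C6-H6 and C4-C6 are about equally far along. Over all five, the several forming and breaking bonds have made 55% of their change in bond order on average at the transition state. The charges on the two hydrogens come out as 0.02 e on H6 and 0.06 e on H8.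

Now we need energies, and with them a convention: what follows is electronic energy at B3LYP-D3/TZVP in the gas phase wherever nothing else is named, with each barrier counted from the reactant as the data set optimised it on its own. The saddle point and the energies, at B3LYP-D3/TZVP, come from the RGD1 data set, which assigned the saddle point to this reaction with a trained classifier and reports no path followed from it at a DFT level; ours, on the data set's geometries, are the bond orders and charges, at B3LYP-D3(BJ)/def2-SVP. For the climb the calculation gives a 128.8 kcal/mol barrier in electronic energy at B3LYP-D3/TZVP in the gas phase (above the reactant as the data set optimised it on its own). Between the two sides it gives a reaction energy in electronic energy at B3LYP-D3/TZVP in the gas phase (between the molecules of the two sides, each as the data set optimised it on its own) that comes to 59.4 kcal/mol. For the way back it gives a reverse barrier of 69.3 kcal/mol in electronic energy at B3LYP-D3/TZVP in the gas phase (above the separate products, each as the data set optimised it on its own).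

That leaves the verdicts, item by item. On the barrier: the blind forecast of 75.0 kcal/mol for the barrier in electronic energy at B3LYP-D3/TZVP in the gas phase (above the reactant as the data set optimised it on its own) came out 53.8 kcal/mol too low. On the look of the saddle point: the blind forecast that the transition state would be late does not hold: the transition state is central. On the dihydrogen distance: the blind forecast of 0.95 Å for H8-H6 at the transition state came out 0.02 Å too short, which counts as a hit. On the carbon-hydrogen distance at C6: the forecast of 1.55 Å for C6-H6 came out 0.07 Å too long, which counts as a hit.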